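In `CC(=O)c1ccc([SiH2:2][CH2:7]/[CH:4]=[CH:3]/C)cc1>>CC(=O)c1ccc([SiH2:2][C@@H:3](C)[CH:4]=[CH2:7])cc1`, the silicon atom Si2 carries two hydrogens, a benzene ring and a carbon chain. The ring holds an acetyl group para to silicon. The chain is a crotyl group, bound to silicon through its methylene carbon C7. Next to C7 stands C4, which bears one hydrogen and is joined by a trans double bond to C3. C3 carries one hydrogen and the terminal methyl group of the chain. Si2 and C3 are unbonded in the reactant, with the two carbons C7 and C4 lying between them. In the reaction, silicon passes from one end of this three-carbon unit to the other: the new bond Si2-C3 forms and Si2-C7 breaks. In the same step, C7-C4 rises to a double bond and C4-C3 drops to a single bond. In the product, C3 bears silicon beside its methyl group and its hydrogen, and it is drawn with one defined configuration. C7 is now a terminal methylene carbon, double-bonded to C4 and detached from silicon.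

The numbers of 33 reactions of our own computing, each, as drawn, a 1,3-silyl shift of an allylsilane, stand together on a card (a summary in numbers, counted over reactions of one class) of this reaction's class; all of them start from an (E)- or (Z)-3-substituted allylsilane with three hydrogens on silicon, an (E)-3-substituted allyldimethylsilane, or an (E)-crotylsilane with two hydrogens and an aryl or tert-butyl group on silicon. The level is ωB97M-V/def2-TZVP//B3LYP-D3(BJ)/def2-SVP in the gas phase, the energies are electronic, and a barrier counts from the minimum at the reactant end of the path. Half of the card's barriers lie under 47.1 kcal/mol, half over it; the middle eight tenths reach from 45.4 kcal/mol to 49.9 kcal/mol. For a member left out, the estimate by the others' median lies 1.8 kcal/mol from its calculated barrier on the mean; it comes within two kcal/mol for 76% of the members. For this reaction the estimate, the median of the other members, is 47.2 kcal/mol. This reaction's own calculation finds a barrier of 45.8 kcal/mol. Among the card's barriers this one lies inside the span that holds eight of ten. The estimate is 1.4 kcal/mol too high; this miss is smaller than the card's mean error, 1.8 kcal/mol. At the saddle point, in eight of ten of the card's reactions Si2-C3 measures between 2.29 Å and 2.40 Å; the card's estimate is 2.36 Å, the calculated length 2.29 Å; in eight of ten of the card's reactions Si2-C7 measures between 2.33 Å and 2.49 Å; the card's estimate is 2.39 Å, the calculated length 2.34 Å.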